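The question: how high is the barrier of the step `C/[CH:8]=[CH:4]/[CH:5]=[CH2:2].COC(=O)OC[CH:6]=[O:7]>>COC(=O)OC[C@H:6]1[CH2:2][CH:5]=[CH:4][C@H:8](C)[O:7]1`, and what exactly does that number count? C8 carries a methyl group, while C2 at the other end of the diene is a methylene end. C6 is the aldehyde carbon, double-bonded to O7, and the carbon next to it bears the oxygen of the methyl carbonate group.

The step drawn here, read from left to right, is a hetero-Diels-Alder reaction of a diene with a heterodienophile.

C2-C6 and C8-O7 form in this step. C6-O7, C2-C5 and C4-C8 each drop to a single bond, and C5-C4 rises to a double bond. The path taken is the exo one, and its reacting atoms form a ring of six.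

The forecaster reasoned that the carbonate oxygen would make the carbonyl somewhat more electrophilic. It reasoned that this pull would be mild and that no Lewis acid stood by, so the barrier should be the ordinary one for an uncatalysed carbonyl and diene. For the energy of reaction, it expected the step to release energy, though less than an all-carbon ring closure would, since the carbonyl pi bond should be strong.

Now the calculation takes over. The level is ωB97M-V/def2-TZVP//B3LYP-D3(BJ)/def2-SVP in the gas phase, the energies are given in electronic energy and a barrier is counted from the separated molecules, unless something else is named. On that count, the calculation gives a barrier of 20.8 kcal/mol above the separated molecules, in electronic energy at ωB97M-V/def2-TZVP//B3LYP-D3(BJ)/def2-SVP in the gas phase. The blind forecast of 27.0 kcal/mol for the barrier in electronic energy above the separated molecules at ωB97M-V/def2-TZVP//B3LYP-D3(BJ)/def2-SVP in the gas phase turned out 6.2 kcal/mol too high.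

The two partners can first meet in a complex, which offers a second zero, and from there the climb comes to a barrier of 23.7 kcal/mol above the complex of the two partners, in electronic energy at ωB97M-V/def2-TZVP//B3LYP-D3(BJ)/def2-SVP in the gas phase. The distance between the two zeros can be read at the level of the geometries as well. Counted from the complex of the two partners the barrier in electronic energy at B3LYP-D3(BJ)/def2-SVP in the gas phase is 5.1 kcal/mol higher than counted from the separated molecules. Keep basis-set superposition in mind: with a double-zeta basis, partners that sit close use each other's basis functions, so the complex and the saddle point both come out a few kcal/mol too low relative to the separated molecules.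

The level of theory is the next thing to vary. Level after level on the same structures (the saddle point and the minima on both sides, from B3LYP-D3(BJ)/def2-SVP), the barrier in electronic energy above the separated molecules in the gas phase reads 14.2 kcal/mol at B3LYP-D3(BJ)/def2-SVP, 13.7 kcal/mol at B3LYP-D3(BJ)/6-31G(d), 12.6 kcal/mol at PBE0-D3(BJ)/def2-SVP and 20.8 kcal/mol at ωB97M-V/def2-TZVP. Against the level of the geometries, two shifts can be named. In electronic energy in the gas phase, the change from B3LYP-D3(BJ)/def2-SVP to B3LYP-D3(BJ)/6-31G(d)//B3LYP-D3(BJ)/def2-SVP moves the barrier, counted from the separated molecules, by 0.5 kcal/mol: the two values count as about the same. In electronic energy in the gas phase, the change from B3LYP-D3(BJ)/def2-SVP to PBE0-D3(BJ)/def2-SVP//B3LYP-D3(BJ)/def2-SVP lowers the barrier, counted from the separated molecules, by 1.6 kcal/mol.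

The continuum solvents come last. Going from the gas phase to a conductor-like polarizable continuum model of toluene at B3LYP-D3(BJ)/def2-SVP, in electronic energy, raises the barrier, counted from the separated molecules, by 1.1 kcal/mol, and going from the gas phase to the SMD (solvation model based on density) continuum model of toluene at B3LYP-D3(BJ)/def2-SVP, in electronic energy, raises the barrier, counted from the separated molecules, by 1.5 kcal/mol. For the other solvent, going from the gas phase to a conductor-like polarizable continuum model of acetonitrile at B3LYP-D3(BJ)/def2-SVP, in electronic energy, raises the barrier, counted from the separated molecules, by 2.0 kcal/mol, and going from the gas phase to the SMD (solvation model based on density) continuum model of acetonitrile at B3LYP-D3(BJ)/def2-SVP, in electronic energy, raises the barrier, counted from the separated molecules, by 2.3 kcal/mol.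

What remains is where the step leads, the dihydropyran ring of `COC(=O)OC[C@H]1CC=C[C@H](C)O1`. The step delivers a reaction energy that comes to -29.3 kcal/mol between the separate, relaxed molecules of the two sides, in electronic energy at ωB97M-V/def2-TZVP//B3LYP-D3(BJ)/def2-SVP in the gas phase. The blind forecast of -16.0 kcal/mol for the reaction energy in electronic energy between the separate, relaxed molecules of the two sides at ωB97M-V/def2-TZVP//B3LYP-D3(BJ)/def2-SVP in the gas phase turned out 13.3 kcal/mol too high. The path shows a reaction energy that comes to -19.8 kcal/mol between the minima at the two ends of the path, in electronic energy at B3LYP-D3(BJ)/def2-SVP in the gas phase. The same path has a reaction energy that comes to -22.3 kcal/mol between the minima at the two ends of the path, in electronic energy at ωB97M-V/def2-TZVP//B3LYP-D3(BJ)/def2-SVP in the gas phase.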